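On the page stands `C=[C:1](C)[NH2:9].C/[N:5]=[CH:6]/O>>C=[C:1](C)[N:5](C)[CH:6](O)[NH2:9]`. The forecaster thought of a four-centre exchange on seeing it. Partner A is `C/[N:5]=[CH:6]/O`, which bears N5 and C6, and partner B is `C=[C:1](C)[NH2:9]`, which bears C1 and N9. As drawn, C1 carries N9, a methyl group and the methylene end, while N5 carries a methyl group and is double-bonded to C6, which carries the hydroxyl group. In the product N5 stands on C1 and N9 stands on C6. So C6-N9 forms, N5-C1 forms, C1-N9 breaks, and C6-N5 drops to a single bond.

The forecaster pictured a ring of four atoms at the transition state, built from C1, N9, C6 and N5. It reasoned that such an exchange would be electronically unfavourable. It argued that the orbitals would overlap poorly in a planar four-membered array. The substituents were expected to moderate this only slightly. The forecaster concluded with one figure for the barrier above the complex of the partners. It thought that the two forming bonds should be equally advanced in a symmetric-looking ring, and that each would reach one common stretched length. The forecaster judged bond making and bond breaking to be balanced, and it concluded that the transition state would stand central on the path.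

What has to be known now? To begin with, is there a saddle point here, and is there only one passage from start to finish? The optimised structure has a single imaginary frequency of 411i cm-1, and along the path the bonds change in one stage. How long, then, are the forming bonds in that structure? The calculation has C6-N9 measuring 1.55 Å at the transition state. The forecast of 1.95 Å for C6-N9 was 0.40 Å too long. The ring's other forming bond appears as N5-C1 measuring 1.80 Å. The forecast of 1.95 Å for N5-C1 was 0.15 Å too long, which counts as a hit. What do these lengths stand against? The finished bonds are C6-N9 measuring 1.44 Å at the product end of the path and N5-C1 measuring 1.44 Å. And the bond that must break? It appears as C1-N9 measuring 1.39 Å at the reactant end of the path, and then as C1-N9 measuring 1.58 Å at the transition state.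

Energies come next. On what terms are they counted? The level is ωB97M-V/def2-TZVP//B3LYP-D3(BJ)/def2-SVP in the gas phase and the energies are given in electronic energy, unless something else is named; a barrier is counted from the complex of the two partners. What does it cost to bring each molecule into the shape of the saddle point? The calculation puts down 54.3 kcal/mol of electronic energy to distort partner A into its transition-state shape at B3LYP-D3(BJ)/def2-SVP in the gas phase. Next comes 35.0 kcal/mol of electronic energy to distort partner B into its transition-state shape at B3LYP-D3(BJ)/def2-SVP in the gas phase. What do the two distorted molecules then do for each other? The account closes with an electronic interaction energy of -29.8 kcal/mol between the two distorted partners at the transition state at B3LYP-D3(BJ)/def2-SVP in the gas phase. Does that account balance? The 54.3 kcal/mol of electronic energy to distort partner A, the 35.0 kcal/mol of electronic energy to distort partner B and the electronic interaction energy of -29.8 kcal/mol between them add up to the barrier of 59.5 kcal/mol in electronic energy above the separated molecules at B3LYP-D3(BJ)/def2-SVP in the gas phase. The remaining question is the height of the step itself, and the answer is a barrier in electronic energy above the complex of the two partners at ωB97M-V/def2-TZVP//B3LYP-D3(BJ)/def2-SVP in the gas phase that comes to 64.2 kcal/mol. The blind forecast of 55.0 kcal/mol for the barrier in electronic energy above the complex of the two partners at ωB97M-V/def2-TZVP//B3LYP-D3(BJ)/def2-SVP in the gas phase was 9.2 kcal/mol too low. And what separates the two ends of the path? Here the calculation reports a -1.3 kcal/mol reaction energy in electronic energy between the minima at the two ends of the path at ωB97M-V/def2-TZVP//B3LYP-D3(BJ)/def2-SVP in the gas phase.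

Bond orders and charges need a definition of their own. The charges are IAO charges and the bond orders are of Wiberg's kind, in the IAO basis, at B3LYP-D3(BJ)/def2-SVP. Which way has charge moved between the two molecules? Partner B has given up 0.15 e of charge at the transition state, and partner A has taken up 0.15 e of charge at the transition state. The amino nitrogen carries -0.50 e on N9 at the reactant end of the path, and then -0.27 e on N9 at the transition state. Which pair of frontier orbitals lies closer? The gap from the HOMO of partner B to the LUMO of partner A at B3LYP-D3(BJ)/def2-SVP, 6.1 eV, is smaller than the gap from the HOMO of partner A to the LUMO of partner B at B3LYP-D3(BJ)/def2-SVP, 8.2 eV. What do the bonds themselves show at the saddle point? The bond order of C6-N9 at the transition state, 0.82, is larger than that of N5-C1, 0.54. The breaking bond stands at C1-N9 with a bond order of 0.77 at the transition state, and the former double bond shows C6-N5 with a bond order of 1.11. How far has each bond come on its own scale? C6-N9 stands at 79% of its change in bond order. N5-C1 stands at 54% of its change in bond order, and C1-N9 stands at 33% of its change in bond order. The guess that the two forming bonds would be equally advanced does not hold: C6-N9 is ahead of N5-C1. On average the three forming and breaking bonds stand at 55% of their change in bond order. Which motion carries the imaginary mode? N5-C1 makes up 66% of the stretching of the three forming and breaking bonds in the imaginary mode, and C1-N9 makes up 26% of the stretching of the three forming and breaking bonds in the imaginary mode. Where on the path does the structure stand? The blind forecast that the transition state would be central holds: the saddle point is central.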